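I start at the reactant end of the path, with the open chain, and I write the step down: `C/[CH:3]=[CH:8]/[CH:1]=[CH:6]\[C:4](C)=[C:7]=O>>C[C@H:3]1[CH:8]=[CH:1][CH:6]=[C:4](C)[C:7]1=O`. As drawn, from left to right, this step is a six-electron ring closure of a dienylketene to a cyclohexa-2,4-dienone.

I read the chain atom by atom. C3 carries a methyl group and a hydrogen, and it is double-bonded to C8. C8 is singly bonded to C1. C1 is double-bonded to C6. C6 is singly bonded to C4. C4 carries the other methyl group and is double-bonded to C7. C7 is double-bonded to oxygen, so the chain ends in a ketene unit.

Now the right-hand side. I find a bond there that the chain lacks: C7-C3 forms. The product holds a ring of six atoms. I compare the two drawings bond by bond. C7-C4 drops to a single bond. C8-C3 drops to a single bond. C6-C1 drops to a single bond. C4-C6 rises to a double bond. C1-C8 rises to a double bond. The carbon-oxygen bond is double on both sides. C8, C1 and C6 each carry one hydrogen on both sides of the arrow. C4 keeps its methyl group. C3 now carries four single bonds, one of them to C7.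

That is all the drawing tells me. Now I fix my terms for the path. Unless something else is named, an energy here is an electronic energy at B3LYP-D3(BJ)/def2-SVP in the gas phase, and a barrier is counted from the minimum at the reactant end of the path. The bond orders are of Wiberg's kind, in the IAO basis.

The atoms to watch are C7 and C3. 26% into the stretch of the path in which the bonds change, the electronic energy at B3LYP-D3(BJ)/def2-SVP in the gas phase stands at 4.5 kcal/mol above the minimum at the reactant end of the path; C7-C3 is 2.38 Å long (bond order 0.15).

Where does the transition state lie? The transition state comes at 39% of the stretch of the path in which the bonds change.

How far has the bond change come there? Judged by how far the bond change has come at the transition state, 25% (under 40% early, over 60% late), the transition state is early; the per cent of the stretch says where it lies on the way, which is another measure.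

How high is that saddle point? The calculation gives a barrier of 5.3 kcal/mol in electronic energy above the minimum at the reactant end of the path at B3LYP-D3(BJ)/def2-SVP in the gas phase. Beside it stands a barrier of 8.9 kcal/mol in electronic energy above the minimum at the reactant end of the path at ωB97M-V/def2-TZVP//B3LYP-D3(BJ)/def2-SVP in the gas phase. The path has a single stage.

Where does C7-C3 reach the middle of its change? C7-C3 reaches half of its change at 56% of the stretch of the path in which the bonds change.

Beyond the transition state I go back to C7 and C3. 51% into the stretch of the path in which the bonds change, the electronic energy at B3LYP-D3(BJ)/def2-SVP in the gas phase stands at 4.0 kcal/mol above the minimum at the reactant end of the path; C7-C3 is 2.11 Å long (bond order 0.42). The point at 51% of that stretch is not the path's end: its energy stands 35.6 kcal/mol above the minimum at the product end of the path. For the whole step I have a reaction energy in electronic energy between the minima at the two ends of the path at B3LYP-D3(BJ)/def2-SVP in the gas phase that comes to -31.6 kcal/mol.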